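The case under discussion is `[NH:7]=[CH2:4].C[CH2:11][NH:10]/[N:5]=[CH:8]\[NH2:1]>>[H]/[N:1]=[CH:8]/[N:5]=[N:10]/[H].C[CH2:11][CH2:4][NH2:7]`. The forecaster pictured a group transfer from the larger molecule to the smaller one. It reasoned that C11 would leave N10 for C4, and that H1 would leave N1 for N7. Partner A is `C[CH2:11][NH:10]/[N:5]=[CH:8]\[NH2:1]`, which bears N1, N5, C8, H1, N10 and C11, and partner B is `[CH2:4]=[NH:7]`, which bears C4 and N7. Read from the drawing, two bonds form, C4-C11 and N7-H1, and two break, C11-N10 and H1-N1. Along the chain, N5-N10 and C8-N1 rise to a double bond, while C8-N5 and C4-N7 drop to a single bond. The reacting atoms form a ring of eight atoms: C11, N10, N5, C8, N1, H1, N7 and C4.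

The forecaster thought this ring would be large and floppy. The forecaster reasoned that the hard part would be moving a saturated carbon from nitrogen to carbon. It reasoned that a backside-like approach at C11 would be costly, since that alkyl carbon would have no stabilizing substituent. The hydrogen shift between N1 and N7 should be cheap by comparison. The forecaster thought the lone pairs on N5 and N10 would soften the cost somewhat. The forecaster concluded that the barrier would lie above a typical hydrogen transfer and below a stepwise bond cleavage. The forecaster reasoned that H1 would stand roughly midway at the transition state, slightly advanced toward N7. It reasoned that N1 would give the hydrogen up readily as it became a doubly bonded imine nitrogen. The forecaster concluded that the transition state would be central, since the heavy-atom changes would set the geometry and both would be partly done.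

Turning to the calculation, what follows is electronic energy at M06-2X/def2-TZVP on geometries from B3LYP-D3(BJ)/def2-SVP in the gas phase wherever nothing else is named, with each barrier counted from the complex of the two partners. The step ends with a reaction energy of 12.1 kcal/mol in electronic energy between the minima at the two ends of the path at M06-2X/def2-TZVP//B3LYP-D3(BJ)/def2-SVP in the gas phase. What does the climb consist of, partner by partner? The 139.4 kcal/mol of electronic energy to distort partner A, the 7.4 kcal/mol of electronic energy to distort partner B and the electronic interaction energy of -78.2 kcal/mol between them add up to the barrier of 68.6 kcal/mol in electronic energy above the separated molecules at B3LYP-D3(BJ)/def2-SVP in the gas phase. Next comes a barrier of 86.0 kcal/mol in electronic energy above the complex of the two partners at M06-2X/def2-TZVP//B3LYP-D3(BJ)/def2-SVP in the gas phase. The blind forecast of 48.0 kcal/mol for the barrier in electronic energy above the complex of the two partners at M06-2X/def2-TZVP//B3LYP-D3(BJ)/def2-SVP in the gas phase was 38.0 kcal/mol too low.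

The geometry of the saddle point comes next. The optimised structure places H1 with an N7-H1 distance of 1.07 Å at the transition state, beside an N7-H1 distance of 1.02 Å at the product end of the path. The blind forecast of 1.38 Å for N7-H1 at the transition state was 0.31 Å too long. On the other side of the hydrogen stands an H1-N1 distance of 1.70 Å, set against an H1-N1 distance of 1.03 Å at the reactant end of the path. The blind forecast of 1.22 Å for H1-N1 at the transition state was 0.48 Å too short. At the carbon, the structure has a C4-C11 distance of 2.40 Å and a C11-N10 distance of 2.24 Å.

How far has each bond come? By bond order is meant the Wiberg bond order in the IAO basis, by charge the IAO charge, at B3LYP-D3(BJ)/def2-SVP. Between the partners, partner B has given up 0.16 e of charge at the transition state, and partner A has taken up 0.16 e of charge at the transition state. Of the two orbital pairings, the gap from the HOMO of partner A to the LUMO of partner B at B3LYP-D3(BJ)/def2-SVP, 5.0 eV, is smaller than the gap from the HOMO of partner B to the LUMO of partner A at B3LYP-D3(BJ)/def2-SVP, 8.2 eV. At the carbon, C11-N10 stands at 60% of its change in bond order at the transition state, and C4-C11 stands at 31% of its change in bond order. At the hydrogen, H1-N1 stands at 83% of its change in bond order, and N7-H1 stands at 80% of its change in bond order. The array as a whole has a synchronicity of 0.81 at the transition state. The four forming and breaking bonds have made 63% of their change in bond order on average at the transition state. The blind forecast that the transition state would be central does not hold: the transition state is late.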